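The drawn structures show which groups stand beside the reacting atoms. In `c1ccc([N-:8][N+:5]#[CH:6])cc1` a phenyl ring sits on N8, which carries the formal negative charge. N8 is bonded to N5, which carries the formal positive charge, and N5 is joined by a triple bond to C6, a carbon with one hydrogen and no other group. The chain of N8, N5 and C6 therefore has its only substituent other than hydrogen at the nitrogen end. In `c1coc(C[C:7]#[CH:4])n1` the triple bond lies between C7 and C4: C4 is the terminal carbon with its hydrogen, and C7 bears a methylene group that links it to the oxazole ring, at the ring carbon between oxygen and nitrogen. The reaction as drawn is `c1ccc([N-:8][N+:5]#[CH:6])cc1.c1coc(C[C:7]#[CH:4])n1>>c1ccc(-[n:8]2[n:5][cH:6][c:7](Cc3ncco3)[cH:4]2)cc1`. As drawn, from left to right, this step is a 1,3-dipolar cycloaddition of a nitrile imine to an alkyne.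

C6-C7 and N8-C4 are the two new bonds. C6, the carbon with one hydrogen, meets C7, the carbon with the methylene group, and N8, with its phenyl ring, meets the terminal carbon C4. The drawn product bears no formal charges and holds a five-membered ring with two adjacent nitrogen atoms; the phenyl ring stands on one of these, and the other has no substituent. The methylene group stands on the ring carbon between the two carbons that carry hydrogen.

The level here is B3LYP-D3(BJ)/def2-SVP in the gas phase and the kind of energy electronic energy, save where another is named; a barrier is measured from the complex of the two partners. The bond orders are of Wiberg's kind, in the IAO basis and the charges are IAO charges. Where does the transition state lie? The transition state is reached at 19% of the stretch of the path in which the bonds change. How high is the barrier? The climb comes out as a 13.6 kcal/mol barrier at B3LYP-D3(BJ)/def2-SVP in the gas phase, in electronic energy, above the complex of the two partners. Beside it stands a 14.8 kcal/mol barrier at ωB97M-V/def2-TZVP//B3LYP-D3(BJ)/def2-SVP in the gas phase, in electronic energy, above the complex of the two partners. How far have the two forming bonds come at that point? At the transition state the two forming bonds stand, on average, at 16% of their change in bond order; under 40% counts as early and over 60% as late, so it is early; the per cent of the stretch measures something else, the place on the way. The path has a single stage.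

The atoms to watch along the path are C6 and C7 on one side of the ring and N8 and C4 on the other: at 51% of the stretch of the path in which the bonds change the electronic energy at B3LYP-D3(BJ)/def2-SVP in the gas phase is 10.5 kcal/mol below the complex of the two partners, with C6-C7 at 1.72 Å (bond order 0.84), N8-C4 at 2.20 Å (0.57). Then, for the same pairs C6-C7 and N8-C4, at 99% of that stretch the energy is -74.1 kcal/mol, with C6-C7 at 1.43 Å (bond order 1.24), N8-C4 at 1.48 Å (1.15). The point at 99% of that stretch is not the path's end: its energy stands 24.3 kcal/mol above the minimum at the product end of the path. For the step as a whole, the calculation finds a reaction energy of -98.4 kcal/mol at B3LYP-D3(BJ)/def2-SVP in the gas phase, in electronic energy, between the minima at the two ends of the path.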